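`CC(C)[C:7](C)=[C:2]=O.CC(C)[CH:1]=[O:4]>>CC(C)[C@@:7]1(C)[C:2](=O)[O:4][C@@H:1]1C(C)C`

`C[C:7](Cl)=[C:2]=O.CC(C)[CH:1]=[O:4]>>CC(C)[C@@H:1]1[C@@:7](C)(Cl)[C:2](=O)[O:4]1`

As drawn, from left to right, either reaction is a [2+2] cycloaddition of a ketene with a carbonyl compound to a beta-lactone.

The single change between the two structures is the group on C7: the isopropyl member carries an isopropyl group there, the chloro member a chlorine atom. In each member the other substituent on C7 is a methyl group, and C7 is the terminal carbon of the ketene, double-bonded to C2, which in turn bears the ketene oxygen. The partner is the same molecule in both reactions: isobutyraldehyde, whose carbonyl carbon C1 bears a hydrogen and an isopropyl group and is double-bonded to O4. Two bonds form in either reaction, C7-C1 and C2-O4; none breaks. C7-C2 drops to a single bond, and C1-O4 drops to a single bond. The varied group stands directly on a reacting atom: C7 is an end of the new C7-C1 bond and a neighbour of C2, an end of the new C2-O4 bond. Each product is a beta-lactone with a four-membered ring. Its ring atoms are C7, C2, O4 and C1, and C2 is the lactone carbonyl carbon, still bearing its exocyclic oxygen. In the product C7 is a quaternary carbon, with the methyl group and the varied group beside its two ring bonds, and C1 keeps its hydrogen and isopropyl group.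

All barriers here are electronic energies in the gas phase; one set of geometries, from B3LYP-D3(BJ)/def2-SVP, serves both levels; which barrier is the lower is said only for gaps over 1.0 kcal/mol; the two barriers have one kind of zero: the separated molecules.

At B3LYP-D3(BJ)/def2-SVP, the isopropyl member has a barrier of 21.4 kcal/mol and the chloro member one of 16.5 kcal/mol; the chloro member's is the lower by 4.9 kcal/mol.

At ωB97M-V/def2-TZVP the calculation gives 24.7 kcal/mol for the isopropyl member and 19.9 kcal/mol for the chloro member; between the two lies a gap of 4.8 kcal/mol, the chloro member being the lower.

Between B3LYP-D3(BJ)/def2-SVP and ωB97M-V/def2-TZVP the two barriers move by +3.3 kcal/mol (the isopropyl member) and +3.4 kcal/mol (the chloro member); taken as the chloro member's barrier less the isopropyl member's, the gap is -4.9 kcal/mol at B3LYP-D3(BJ)/def2-SVP and -4.8 kcal/mol at ωB97M-V/def2-TZVP, a move of 0.1 kcal/mol.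

Among 461 counted pairs that 357 reactions of the class form, barriers move by 4.7 kcal/mol in the median, gaps by 0.7 kcal/mol, each taken without its sign; in eight of ten pairs the gap moves by 1.5 kcal/mol at most; the order that is called at B3LYP-D3(BJ)/def2-SVP, in 338 pairs, stands at ωB97M-V/def2-TZVP in 306, is turned round in 4 and is too close to call in 28; the count holds this pair too.

For a further pair of this class, the gap at B3LYP-D3(BJ)/def2-SVP stands for the gap at ωB97M-V/def2-TZVP, give or take 1.5 kcal/mol in eight cases of ten; the barriers themselves move at least twice as far: 4.7 kcal/mol in the median against 0.7 kcal/mol; what is counted is how the change of level carries through a pair, not the error of either level.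

For this pair the gap's move is 0.1 kcal/mol: within the 1.5 kcal/mol of eight in ten; the chloro member has the lower barrier at B3LYP-D3(BJ)/def2-SVP and at ωB97M-V/def2-TZVP alike: the order holds.

How often such an estimate holds was counted on some computed cases of the class; for further cases it may hold less often.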